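Look at what sits at the two ends of the chain in this reaction: `Cl/[CH:3]=[C:1](c1ccccc1)/[CH:4]=[CH:2]\[CH:7]=[CH:5]/[CH3:9]>>Cl[CH2:3]/[C:1](c1ccccc1)=[CH:4]\[CH:2]=[CH:7]/[CH:5]=[CH2:9]`. What do you find there? C3 carries a chlorine atom and one hydrogen, its neighbour C1 carries the phenyl group, and C9 at the other end is a methyl group, with H9 as one of its three hydrogens. The step drawn here, read from left to right, is a [1,7]-sigmatropic hydrogen shift.

Now walk along the reactant with me. Seven carbons make up the chain, running C3, C1, C4, C2, C7, C5, C9, and you can read three double bonds off the drawing: one joins C3 and C1, one joins C4 and C2, one joins C7 and C5. The four carbons C4, C2, C7 and C5 each carry one hydrogen and no other group. So the chlorine and the phenyl group both stand at one end of the chain, and the methyl group stands alone at the other.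

Which bonds to hydrogen change? H9-C9 breaks and H9-C3 forms. And what of the carbon skeleton? C9-C5 rises to a double bond, C7-C2 rises to a double bond, and C4-C1 rises to a double bond. In the same step C5-C7 drops to a single bond, C2-C4 drops to a single bond, and C1-C3 drops to a single bond. The chlorine stays on C3 and the phenyl group stays on C1.

What is new in the product, `[CH2:9]=[CH:5]/[CH:7]=[CH:2]\[CH:4]=[C:1](/[CH2:3]Cl)c1ccccc1`? C3 now bears the chlorine and two hydrogens, the former H9 among them, as a chloromethyl group on C1, and C9 is a terminal methylene carbon.

On geometries from B3LYP-D3(BJ)/def2-SVP throughout: electronic energies in the gas phase, with barriers from the reactant at its lowest located minimum. This step's barrier reads 24.4 kcal/mol at B3LYP/def2-SVP and 22.8 kcal/mol at B3LYP-D3(BJ)/def2-SVP, a move by -1.6 kcal/mol. Among the 151 steps of its class computed alike the median move is -2.3 kcal/mol; between -5.0 kcal/mol and -0.9 kcal/mol lie eight of ten: this step lies inside that span. A next step of this class computed alike: its barrier at B3LYP/def2-SVP plus the class's median, give or take 2.7 kcal/mol, is what to expect at B3LYP-D3(BJ)/def2-SVP: it held in eight of ten or more of these steps. For this step too the sum came within the allowance: 22.1 kcal/mol, 0.7 kcal/mol from its barrier at B3LYP-D3(BJ)/def2-SVP.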